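`C[C:7]1(C)[CH:5]=[CH:4][CH:3]=[C:8](c2ccc(C#N)cc2)[S:1]1`

Start with what sits around the sulfur. S1 is bonded to two ring carbons. C7 is saturated, carries two methyl groups and has no hydrogen. C8 belongs to a ring double bond and carries a phenyl ring with a cyano group in the para position. Between these two carbons run C5, C4 and C3, each with one hydrogen. The drawing has a single bond C7-C5, a double bond C5-C4, a single bond C4-C3 and a double bond C3-C8.

The step as drawn is `C[C:7]1(C)[CH:5]=[CH:4][CH:3]=[C:8](c2ccc(C#N)cc2)[S:1]1>>C[C:7](C)=[CH:5]/[CH:4]=[CH:3]\[C:8](c1ccc(C#N)cc1)=[S:1]`.

The step drawn here, read from left to right, is a six-electron ring opening of a 2H-thiopyran, in which the bond from sulfur to the saturated ring carbon breaks, to an open-chain thiocarbonyl compound with a cis middle double bond.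

Reading the two sides against each other, S1-C7 breaks. S1-C8 rises to a double bond, C7-C5 rises to a double bond, and C4-C3 rises to a double bond. C5-C4 drops to a single bond, and C3-C8 drops to a single bond. On the right, the two methyl groups stand on an alkene carbon at one end of the chain, and the aryl ring stands on the thiocarbonyl carbon at the other end. No bond to the methyl groups or within the aryl ring changes in the drawing.

The forecaster reasoned that the breaking bond to sulfur and the two methyl groups on C7 should ease the opening. It reasoned that the thiocarbonyl group needed on the right should work against that. The forecaster expected the barrier to come from the balance of these two pulls. The transition state should sit near the middle of the path because the opening was expected to cost only a mild amount of energy. The forecaster concluded that one concerted stage should carry the whole change, with no hidden intermediate.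

Now to the calculation. For everything below, unless something else is named, an energy here is an electronic energy at B3LYP-D3(BJ)/def2-SVP in the gas phase, and a barrier is counted from the minimum at the reactant end of the path. Bond orders are Wiberg bond orders in the IAO basis.

What does S1-C7 look like partway along? 51% into the stretch of the path in which the bonds change, the electronic energy at B3LYP-D3(BJ)/def2-SVP in the gas phase stands at 21.8 kcal/mol above the minimum at the reactant end of the path; S1-C7 is 2.45 Å long (bond order 0.53).

Where does the transition state lie? The transition state comes at 70% of the stretch of the path in which the bonds change. For the position of the saddle point, the blind forecast that the transition state would be central does not hold: judged by how far the bond change has come at the transition state, 73% (under 40% early, over 60% late), the transition state is late; the per cent of the stretch says where it lies on the way, which is another measure.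

How high is the climb to that point? The calculation gives a barrier of 31.2 kcal/mol in electronic energy above the minimum at the reactant end of the path at ωB97M-V/def2-TZVP//B3LYP-D3(BJ)/def2-SVP in the gas phase. Next to it stands a barrier of 23.6 kcal/mol in electronic energy above the minimum at the reactant end of the path at B3LYP-D3(BJ)/def2-SVP in the gas phase. The blind forecast of 27.0 kcal/mol for the barrier in electronic energy above the minimum at the reactant end of the path at B3LYP-D3(BJ)/def2-SVP in the gas phase was 3.4 kcal/mol too high.

The blind forecast that the path would run in one stage holds: the path has a single stage.

Look once more at S1-C7. 100% into the stretch of the path in which the bonds change, the electronic energy at B3LYP-D3(BJ)/def2-SVP in the gas phase stands at 21.9 kcal/mol above the minimum at the reactant end of the path; S1-C7 is 2.90 Å long (bond order 0.08). The point at 100% of that stretch is not the path's end: its energy stands 5.1 kcal/mol above the minimum at the product end of the path. The step as a whole carries a 16.8 kcal/mol reaction energy in electronic energy between the minima at the two ends of the path at B3LYP-D3(BJ)/def2-SVP in the gas phase.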